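Look at the two molecules before you think of any energy. The diene `CO[C:5]1=[CH:7][CH:2]=[CH:1]C1` is a five-membered carbon ring, and its diene unit runs through C5, C7, C2 and C1. A methoxy group sits on C5, and C1 bears a hydrogen. A ring methylene joins these two ends. The partner `C[N:9]=[O:3]` has a double bond between N9 and O3, with a methyl group on N9. Which bonds must appear? C5-N9 forms and C1-O3 forms, and the product is `CO[C@]12C=C[C@H](C1)ON2C`. The reacting atoms make a ring of six at the transition state, and its shape is exo.

What would you say about the energies from the drawings alone? The forecaster reasoned that the methoxy group feeds electron density into the diene and that the nitroso group is a weak, electrophilic double bond. It reasoned that the two partners are well matched. The forecaster thought that a ring diene already has the shape needed for the addition, so it expected an easy climb. For the reaction energy, the forecaster reasoned that two pi bonds are traded for two sigma bonds to heteroatoms. It expected a clear release of energy, and it expected the weaker new sigma bonds to temper that release.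

Now you need a convention: unless something else is named, an energy here is an electronic energy at ωB97M-V/def2-TZVP on geometries from B3LYP-D3(BJ)/def2-SVP in the gas phase, and a barrier is counted from the separated molecules. For this saddle point you get a barrier in electronic energy above the separated molecules at ωB97M-V/def2-TZVP//B3LYP-D3(BJ)/def2-SVP in the gas phase that comes to 19.9 kcal/mol. On the climb: the blind forecast of 11.0 kcal/mol for the barrier in electronic energy above the separated molecules at ωB97M-V/def2-TZVP//B3LYP-D3(BJ)/def2-SVP in the gas phase lies 8.9 kcal/mol under the calculated value. The two sides of the equation are separated by a reaction energy in electronic energy between the separate, relaxed molecules of the two sides at ωB97M-V/def2-TZVP//B3LYP-D3(BJ)/def2-SVP in the gas phase that comes to -18.8 kcal/mol. The blind forecast of -27.0 kcal/mol for the reaction energy in electronic energy between the separate, relaxed molecules of the two sides at ωB97M-V/def2-TZVP//B3LYP-D3(BJ)/def2-SVP in the gas phase lies 8.2 kcal/mol under the calculated value.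

How does the kind of energy change the figure? As a start, going from electronic energy to electronic energy with zero-point energy at B3LYP-D3(BJ)/def2-SVP in the gas phase raises the barrier, counted from the separated molecules, by 2.1 kcal/mol. The enthalpy version is a barrier in enthalpy above the separated molecules at ωB97M-V/def2-TZVP//B3LYP-D3(BJ)/def2-SVP in the gas phase that comes to 21.0 kcal/mol. Then comes a barrier in free energy (harmonic, 1 atm) above the separated molecules at ωB97M-V/def2-TZVP//B3LYP-D3(BJ)/def2-SVP in the gas phase that comes to 35.1 kcal/mol. What is the treatment of low modes after Grimme? Each vibration's entropy is placed between that of a harmonic oscillator and that of a free rotor, closer to the rotor the softer the vibration, while zero-point energy and enthalpy stay harmonic. With it you find a barrier in free energy (low modes after Grimme, 1 atm) above the separated molecules at ωB97M-V/def2-TZVP//B3LYP-D3(BJ)/def2-SVP in the gas phase that comes to 35.2 kcal/mol. Change the standard state as well and you have a barrier in free energy (low modes after Grimme, 1 M) above the separated molecules at ωB97M-V/def2-TZVP//B3LYP-D3(BJ)/def2-SVP in the gas phase that comes to 33.3 kcal/mol.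

Finally, keep the geometries and change the level: on the geometries optimised at B3LYP-D3(BJ)/def2-SVP, the saddle point's and those of the minima on both sides, the barrier in electronic energy above the separated molecules in the gas phase comes to 11.8 kcal/mol at B3LYP-D3(BJ)/def2-SVP, 16.3 kcal/mol at M06-2X/6-31G(d), 10.0 kcal/mol at PBE0-D3(BJ)/def2-SVP, 14.0 kcal/mol at PBE0-D3(BJ)/def2-TZVP and 19.9 kcal/mol at ωB97M-V/def2-TZVP.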